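`Cc1c[cH:6][c:7](-[c:5]2[cH:2]c(Br)cc[c:9]2[O:3]Cc2ccc(F)cc2F)[n:1]1-[c:10]1ccc(C(=O)N(C)C)cc1`

You are looking at a pyrrole ring joined by the single bond C7-C5 to a benzene ring. Follow the pyrrole around and you find a methyl group on the carbon beside N1, while N1 itself leads through N1-C10 to another benzene ring. That ring carries a dimethylamide group at its far end, opposite C10. Now go back to the benzene ring on C5. It bears a bromine, and an ether link through O3 leads from it to a methylene group and on to a benzene ring carrying fluorine atoms. Here is the whole molecule: `Cc1c[cH:6][c:7](-[c:5]2[cH:2]c(Br)cc[c:9]2[O:3]Cc2ccc(F)cc2F)[n:1]1-[c:10]1ccc(C(=O)N(C)C)cc1`

What moves in this drawing? The motion is a biaryl-type turn through the plane. What stands around the bond that turns? Next to the axis, C9 bears an ether oxygen, C2 bears a hydrogen, N1 bears an aryl ring and C6 bears a hydrogen. Which atoms have to get past each other? Going through the plane brings N1 past C2 and C6 past C9. The other way through the plane, with N1 facing C9, was not computed. Does the ring on N1 stay behind during the turn? The group joined through N1-C10 turns along with it.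

The drawing leaves three things open for you: how far the rings turn, which atoms meet, and what the passage costs. Take the turn first. How far do the rings go? At the start the twist of one ring against the other is about 45°, at the saddle point 1°, at the end about 45°. The torsion angle N1-C7-C5-C9 measures 180° at the saddle point. What happens to the bond that carries the turn? C7-C5 moves from 1.47 Å through 1.48 Å at the saddle point to 1.47 Å. And the angle at C5? At the saddle point the angle C7-C5-C2 comes to 123°; it is 121° at the start and 121° at the end.

Which atoms meet when the rings pass? C10···H2 at 2.21 Å is the closest contact on its side at the saddle point. H6···O3 at 2.14 Å is the closest contact on its side at the saddle point.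

Before you read the cost, take note of the terms. Gas phase and electronic energy hold throughout, and the start of the turn is the zero; a free energy is named as such. The level is a learned one: OrbMol v2, a neural network potential that copies ωB97M-V/def2-TZVPD; only one starting conformer was followed. What does the passage cost? The climb is a barrier of 4.6 kcal/mol in electronic energy, and the same passage comes to 5.5 kcal/mol as a free energy of activation (298 K, low modes after Grimme). How do the ends compare? 0.1 kcal/mol in electronic energy parts the two ends, which count as level. In free energy the end lies at 0.1 kcal/mol against the start.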